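How high is the barrier for the step `C/C=C(Cl)/[CH:7]=[CH:4]\[CH:2]=[CH:5]/[CH3:9]>>C/C=C(\Cl)[CH2:7]/[CH:4]=[CH:2]\[CH:5]=[CH2:9]`, and what does its saddle point look like?

The forecaster reasoned that the cis double bonds would bring C9 and C7 close enough for H9 to pass from one to the other in a compact cyclic arrangement. H9 was expected to be shared almost equally by the two carbons at the saddle point. The forecaster expected a strong carbon-hydrogen bond to be only partly repaid there, and it reasoned that this would give the step its barrier. The forecaster argued that C7 would be cut off from the chlorine-bearing vinyl group once saturated, so the step should be somewhat uphill. An uphill step should put the saddle point a little toward the product, with H9-C7 slightly shorter than H9-C9. The forecaster judged that the chlorine and the vinyl group would disturb the saddle point only modestly. It concluded that the transition state would be central, and it guessed a figure for the barrier and one for each of the two lengths.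

Now let us go through the drawing slowly, atom by atom. C9 is a methyl carbon attached to C5. C5 is doubly bonded to C2, C2 is joined by a single bond to C4, and C4 is doubly bonded to C7. C7 carries the alkenyl group that bears the chlorine. On the product side, C7 holds the former H9 and the chain ends in a methylene group at C9. So H9-C9 breaks and H9-C7 forms. C9-C5 rises to a double bond, C2-C4 rises to a double bond, C4-C7 drops to a single bond, and C5-C2 drops to a single bond.

As drawn, from left to right, this step is a [1,5]-sigmatropic hydrogen shift.

Let us take your first question, the energy. For the numbers that follow, the level is ωB97M-V/def2-TZVP//B3LYP-D3(BJ)/def2-SVP in the gas phase and the energies are given in electronic energy, unless something else is named; a barrier is counted from the reactant at its lowest located minimum. Across the whole step the calculation gives a reaction energy in electronic energy between the separate, relaxed molecules of the two sides at ωB97M-V/def2-TZVP//B3LYP-D3(BJ)/def2-SVP in the gas phase that comes to 2.0 kcal/mol. The climb comes out as a barrier of 39.6 kcal/mol in electronic energy above the reactant at its lowest located minimum at ωB97M-V/def2-TZVP//B3LYP-D3(BJ)/def2-SVP in the gas phase. The blind forecast of 37.0 kcal/mol for the barrier in electronic energy above the reactant at its lowest located minimum at ωB97M-V/def2-TZVP//B3LYP-D3(BJ)/def2-SVP in the gas phase lies 2.6 kcal/mol under the calculated value.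

You also asked what the saddle point looks like, and the lengths come next. Take the bond that gives up the hydrogen: the optimised structures have H9-C9 measuring 1.10 Å at the reactant end of the path and H9-C9 measuring 1.43 Å at the transition state. The forecast of 1.45 Å for H9-C9 is 0.02 Å longer than the calculated value and counts as a hit. On the receiving side the calculation has H9-C7 measuring 1.10 Å at the product end of the path and H9-C7 measuring 1.45 Å at the transition state. The forecast of 1.40 Å for H9-C7 is 0.05 Å shorter than the calculated value and counts as a hit.

Lengths alone tell only part of the story, so we add bond orders and charges. Bond orders are Wiberg bond orders in the IAO basis and charges are IAO charges, at B3LYP-D3(BJ)/def2-SVP. The two bonds to the hydrogen show a bond order of 0.44 for H9-C7 at the transition state and a bond order of 0.47 for H9-C9. Along the chain the computed structure has a bond order of 1.41 for C9-C5 and a bond order of 1.41 for C5-C2. The other two chain bonds show a bond order of 1.51 for C2-C4 and a bond order of 1.30 for C4-C7.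

Now the charges, each atom beside itself. The travelling atom has a charge of 0.14 e on H9 at the reactant end of the path and a charge of 0.14 e on H9 at the transition state. The carbon it departs from has a charge of -0.39 e on C9 at the reactant end of the path and a charge of -0.34 e on C9 at the transition state. The carbon that receives it has a charge of -0.15 e on C7 at the reactant end of the path and a charge of -0.21 e on C7 at the transition state.

What remains is how the changes run along the path and how far they have come. Along the path the bonds change in one stage, and along the path H9-C9 and H9-C7 change together. The shift as a whole has a synchronicity of 0.96 at the transition state. H9-C9 has made 51% of its change in bond order at the transition state. H9-C7 has made 47% of its change in bond order. The two forming and breaking bonds have made 49% of their change in bond order on average. The blind forecast that the transition state would be central holds: the saddle point is central.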